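`Cc1cc[c:5]([O:8]/[CH:1]=[N:7]/C)nc1`

The bond to make is C5-N7 and the bond to break is C5-O8, in the step `Cc1cc[c:5]([O:8]/[CH:1]=[N:7]/C)nc1>>Cc1cc[c:5]([N:7](C)[CH:1]=[O:8])nc1`. As drawn, from left to right, this step is a Chapman rearrangement.

On the left stands `C/[N:7]=[CH:1]/[O:8][c:5]1ccc(C)cn1`, an imidate: a pyridine ring with an open chain attached to one ring carbon. The ring has six members, one of them nitrogen, and it carries a methyl group. C5 is the ring carbon that bears the chain, and it is bonded directly to the ring nitrogen. The ring methyl group stands on the carbon across the ring from C5. The chain runs from C5 through O8 to C1, which bears one hydrogen, and C1 is double-bonded to N7. N7 carries a methyl group of its own and no hydrogen.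

On the right stands `Cc1cc[c:5]([N:7](C)[CH:1]=[O:8])nc1`, an isomer of the imidate and a formamide, with N7 as its amide nitrogen. N7 has three carbon partners here: C5, its methyl carbon and C1. O8 is bonded to C1 alone, and C1 and O8 make up the formyl group. The O8-C1 bond rises to a double bond, and the C1-N7 bond drops to a single bond.

By reaction energy is meant the difference between the reactant and the product, each at its lowest located minimum; only the level of the energy changes: the geometries are those of B3LYP-D3(BJ)/def2-SVP; the comparison is of electronic energies in the gas phase.

From B3LYP/def2-SVP to B3LYP-D3(BJ)/def2-SVP this step's reaction energy goes from -22.4 kcal/mol to -24.0 kcal/mol, a shift of -1.6 kcal/mol.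

For this class (151 counted steps), the same change of level shifts the reaction energy by -2.4 kcal/mol in the median, by -3.4 kcal/mol to -1.7 kcal/mol in eight of ten; among those counted, this step lies over that span.

As to a further step of the class, take 2.4 kcal/mol off its reaction energy at B3LYP/def2-SVP to estimate the one at B3LYP-D3(BJ)/def2-SVP, give or take 1.0 kcal/mol (how far the span above reaches from its median); the margin is on the shift between the two levels alone, not on how accurate either level is.

Applied to this step, the rule turns -22.4 kcal/mol into -24.8 kcal/mol (less 2.4 kcal/mol); at B3LYP-D3(BJ)/def2-SVP the calculation gives -24.0 kcal/mol, 0.8 kcal/mol away, inside the margin; a step beyond the span's end nearer the median can still lie inside the margin, which is the span's longer side.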